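In `C[C:5](C)=[C:1]=O.C[C:9]#[C:4]c1ccoc1>>C[C:5]1(C)[C:1](=O)[C:4](c2ccoc2)=[C:9]1C`, C5-C9 and C1-C4 are the bonds that have to be made, while C5-C1 drops to a single bond and C4-C9 drops to a double bond. The step drawn here, read from left to right, is a [2+2] cycloaddition of a ketene with an alkyne to a cyclobutenone. The ketene, `C[C:5](C)=[C:1]=O`, is a chain of cumulated double bonds running from C5 through C1 to the oxygen. C5 is its terminal carbon and carries two methyl groups, and C1 is bonded to C5 and the oxygen alone. The alkyne, `C[C:9]#[C:4]c1ccoc1`, is internal, with C4 and C9 as the carbons of its triple bond. C9 carries a methyl group. C4 carries a furan ring, attached through a ring carbon that has no bond to the ring oxygen. The product, `C[C:9]1=[C:4](c2ccoc2)[C:1](=O)[C:5]1(C)C`, contains a four-membered ring made of carbon atoms only, with the oxygen outside the ring as a carbonyl group. In this product C1 is the carbonyl carbon, with C5 and C4 as its carbon neighbours. C5 is a saturated ring atom, bonded to C1 and C9 and to the methyl groups. C4 and C9 are the two alkene carbons of the ring.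

The energies are electronic, in the gas phase; the geometries come from B3LYP-D3(BJ)/def2-SVP and stay the same at both levels; a reaction energy is the difference between the separate, relaxed molecules of the two sides. At B3LYP-D3(BJ)/def2-SVP this step's reaction energy is -47.8 kcal/mol; at ωB97M-V/def2-TZVP it is -46.3 kcal/mol: the reaction energy shifts by +1.5 kcal/mol. In this class, with 76 steps counted, the shift has a median of +2.2 kcal/mol, eight of ten from +0.3 kcal/mol to +3.5 kcal/mol; among those counted, this step lies inside that span. For a further step of this class, add 2.2 kcal/mol to the value at B3LYP-D3(BJ)/def2-SVP, and the result estimates its reaction energy at ωB97M-V/def2-TZVP; the margin is 1.9 kcal/mol, as far as that span reaches from the median; it is the shift's spread that the margin measures: how near either level comes to the true value is another matter. This step by the rule: -47.8 kcal/mol plus 2.2 kcal/mol comes to -45.6 kcal/mol; at ωB97M-V/def2-TZVP the calculation gives -46.3 kcal/mol, a gap of 0.7 kcal/mol, inside the margin.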